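`C[c:1]1[n:8][n:5][cH:7][n:3][n:2]1.FC(F)(F)C(F)(F)[CH:4]=[CH2:9]>>C[C@@:1]12[N:8]=[N:5][C@@H:7]([N:3]=[N:2]1)[CH2:9][C@H:4]2C(F)(F)C(F)(F)F`

`C[c:1]1[n:8][n:5][cH:7][n:3][n:2]1.C1CC1[CH:4]=[CH2:9]>>C[C@@:1]12[N:8]=[N:5][C@@H:7]([N:3]=[N:2]1)[CH2:9][C@H:4]2C1CC1`

The two reactions drawn here belong to one class: read from left to right, each is a Diels-Alder reaction of an azine with an alkene or allene.

The pentafluoroethyl member and the cyclopropyl member share one azine, a methyl-substituted tetrazine. Its six-membered ring runs through C1, N2, N3, C7, N5 and N8, with the methyl group on C1 and a hydrogen on C7. C1 and C7 are the two ring carbons, and two nitrogen atoms separate them on each way round the ring. The partner in each reaction is a monosubstituted alkene with the double bond C4-C9. C9 is the unsubstituted methylene end, and C4 carries one hydrogen and the varied group.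

In both reactions two bonds form, C1-C4 and C7-C9, and no bond is drawn as breaking. In the ring, C1-N2, C1-N8, N3-C7 and N5-C7 each drops to a single bond, while N2-N3 and N8-N5 each rises to a double bond. C4-C9 drops to a single bond.

The one group that differs stands on C4. It is a pentafluoroethyl group in the pentafluoroethyl member and a cyclopropyl group, joined through one carbon of its three-membered ring, in the cyclopropyl member. C4 is an atom that gains a bond, so the group sits directly on a reacting atom.

Each product is bicyclic, with C1 and C7 as bridgeheads. Three two-atom bridges link them: N2 and N3, N8 and N5, and C9 and C4, the last still bearing the varied group.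

A gap is called only where it is larger than 1.0 kcal/mol; the geometries come from B3LYP-D3(BJ)/def2-SVP for both levels; for either member a barrier is the height above the separated molecules; the numbers compared are electronic energies in the gas phase.

At B3LYP-D3(BJ)/def2-SVP the calculation gives 11.8 kcal/mol for the pentafluoroethyl member and 10.0 kcal/mol for the cyclopropyl member: the two lie 1.8 kcal/mol apart, and the cyclopropyl member has the lower barrier.

At B3LYP-D3(BJ)/def2-TZVP one finds a barrier of 17.5 kcal/mol for the pentafluoroethyl member and of 13.5 kcal/mol for the cyclopropyl member; the gap is 4.0 kcal/mol, and the lower barrier is the cyclopropyl member's.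

Set against B3LYP-D3(BJ)/def2-SVP, B3LYP-D3(BJ)/def2-TZVP moves the pentafluoroethyl member's barrier by +5.7 kcal/mol and the cyclopropyl member's by +3.5 kcal/mol; the gap, the cyclopropyl member's barrier less the pentafluoroethyl member's, goes from -1.8 kcal/mol to -4.0 kcal/mol: a move of 2.2 kcal/mol.

Taking the counted pairs of the class together, 406 pairs of 314 reactions, by size, the median move is 4.3 kcal/mol for a barrier and 0.6 kcal/mol for a gap, and eight gaps of ten move by 1.3 kcal/mol or less; among the 254 pairs with a called gap at B3LYP-D3(BJ)/def2-SVP the order is the same at B3LYP-D3(BJ)/def2-TZVP for 203, the other way round for none and too close to call for 51; this pair is one of those counted.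

As for a further pair of this class, take the gap at B3LYP-D3(BJ)/def2-SVP as the estimate of the gap at B3LYP-D3(BJ)/def2-TZVP, usually to within 1.3 kcal/mol; a barrier by itself moves by 4.3 kcal/mol in the median, at least twice as far as a gap (0.6 kcal/mol); these numbers leave aside how near either level comes to the truth.

This pair's gap moves by 2.2 kcal/mol, beyond the allowance of 1.3 kcal/mol; the order of the two holds, with the cyclopropyl member the lower at B3LYP-D3(BJ)/def2-SVP as at B3LYP-D3(BJ)/def2-TZVP.

How often such an estimate holds was counted on some computed cases of the class; for further cases it may hold less often.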